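A: In `Fc1ccc([C:4]([CH2:3][O:8][CH:2]=[CH2:5])=[CH2:1])cc1>>Fc1ccc([C:4](=[CH2:3])[CH2:1][CH2:5][CH:2]=[O:8])cc1` a para-fluorophenyl group sits on C4, the middle carbon of the allyl unit C1, C4, C3. C4 carries a double bond to the methylene end C1 and a single bond to C3. C3 is a methylene group bonded to O8, and O8 bears the vinyl group, in which C2 is double-bonded to the terminal methylene C5.

B: What lies between C1 and C5 as drawn?

A: C1 is bonded to C4, C4 to C3, C3 to O8, O8 to C2 and C2 to C5, a chain of six atoms with the methylene groups C1 and C5 at its ends. Those two ends are unconnected in the reactant.

B: Does the fluorophenyl group take part?

A: The bond from C4 to the aromatic ring stands on both sides of the arrow, and the fluorine stays para to it.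

B: Which bonds have to change to reach `C=C(CCC=O)c1ccc(F)cc1`?

A: C5-C1 forms and O8-C3 breaks. That is one new bond and one lost bond, and the ether oxygen is no longer between two carbons.

B: And the double bonds?

A: They move along the chain. C2-O8 rises to a double bond. C2 is now an aldehyde carbon, and O8 is its oxygen. C3-C4 rises to a double bond. C3 is now the methylene end on C4, beside the fluorophenyl group. C5-C2 drops to a single bond, and C4-C1 drops to a single bond.

B: What does the product chain look like, then?

A: C4 is bonded to C1, C1 to C5 and C5 to C2, the aldehyde carbon, and C1 and C5 are both methylene groups.

B: What shape do the reacting atoms take on the way there?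

A: At the saddle point the reacting atoms form a ring of six atoms, a chair. Energies are electronic, at B3LYP-D3(BJ)/def2-SVP; the barrier is counted from the minimum at the reactant end of the path; each number in a solvent rests on single points at the gas-phase geometries and is set against the gas phase; 0.5 kcal/mol or less counts as about the same. The calculation gives a barrier of 25.2 kcal/mol in the gas phase.

B: Acetonitrile lowers the barrier by 0.4 kcal/mol in the conductor-like model and lowers it by 0.5 kcal/mol in SMD: both count as about the same as in the gas phase.

A: Toluene lowers the barrier by 0.2 kcal/mol in the conductor-like model and lowers it by 0.6 kcal/mol in SMD: the first counts as about the same as in the gas phase.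

B: Acetonitrile and toluene leave the barrier about where the other does, 0.2 kcal/mol apart, both in the conductor-like model.

A: By charge is meant the IAO charge.

B: The labelled atoms are C1, C2, C3, C4, C5 and O8 as drawn, and at them C5-C1 forms, O8-C3 breaks, C2-O8 rises to a double bond, C3-C4 rises to a double bond, C5-C2 drops to a single bond and C4-C1 drops to a single bond.

A: At the transition state the labelled atoms bear 0.14 e more charge, signs aside, than at the reactant end of the path. Take 100 steps computed alike whose labelled atoms bear over 0.10 e more charge, signs aside, at the transition state: acetonitrile in the conductor-like model lowers the barrier in 64 of them, leaves it about the same in 20 and raises it in 16; this step is among the 20 with about the same barrier; in SMD acetonitrile leaves this step's barrier about the same.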